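`COC(=O)c1ccc(-[n:3]2[n:9][n:2][c:7](C(F)(F)F)[n:4]2)cc1`

C7-N2, N3-N9, C7-N4 and N9-N2 are the four bonds that change in `COC(=O)c1ccc(-[n:3]2[n:9][n:2][c:7](C(F)(F)F)[n:4]2)cc1>>COC(=O)c1ccc([N-:3][N+:4]#[C:7]C(F)(F)F)cc1.[N:9]#[N:2]`. As drawn, from left to right, this step is a loss of dinitrogen from a 2,5-disubstituted tetrazole to a nitrile imine.

The reactant is one neutral molecule with no formal charges drawn. It is a methyl ester of benzoic acid, and its benzene ring carries the ester group at one carbon and the tetrazole at the carbon directly opposite. The tetrazole is a five-membered ring of four nitrogens and one carbon. Going round it, the atoms run N3, N9, N2, C7, N4 and back to N3. N3 holds the benzene ring and has N9 and N4 as its ring neighbours. C7 holds the trifluoromethyl group and has N2 and N4 as its ring neighbours. The two substituted ring atoms are therefore separated by N4 on one side and by the pair N9 and N2 on the other.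

Both bonds that break lie in the ring: C7-N2 breaks, and N3-N9 breaks. They are the two bonds that tie the pair N9 and N2 to the rest of the molecule, so that pair comes away as a separate molecule of dinitrogen, and N9-N2 is drawn there as a triple bond. No bond forms between atoms that were apart in the reactant, and no hydrogen changes its place.

The other product is an open chain, with the tetrazole ring gone. In it, N3 bears a formal negative charge, N4 bears a formal positive charge, and C7-N4 is drawn as a triple bond. The ester group, the benzene ring and the trifluoromethyl group are drawn unchanged.

Counted from the reactant at its lowest located minimum; in this class one molecule passes through the saddle point; all at B3LYP-D3(BJ)/def2-SVP, geometries and harmonic frequencies too, as an ideal gas at 298.15 K and 1 atm. From electronic to Gibbs free energy a barrier adds three changes: zero-point energy, thermal enthalpy, and entropy times minus the temperature. 39.3 kcal/mol in electronic energy, 35.0 kcal/mol in free energy: a correction of -4.3 kcal/mol. The entropy term alone comes to -1.4 kcal/mol: a single molecule keeps its translation and nearly all its rotation on the way to the saddle point. 197 reactions of the class are counted: their median correction is -4.7 kcal/mol, and four of five run from -5.0 kcal/mol to -4.1 kcal/mol; here it lies inside that range. What to try on a further reaction of the class: take off 4.7 kcal/mol, allow a margin of 0.6 kcal/mol; at least four cases in five stayed inside that. Here: 34.6 kcal/mol with the median correction, 35.0 kcal/mol by the calculation: 0.4 kcal/mol apart, inside the margin.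

How often such an estimate holds was counted on some computed cases of the class; for further cases it may hold less often.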